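Bonds to make and break here, by atom label, in `C[C:3](=[C:7]=O)[CH2:2]N>>C[CH:3]1[C:7](=O)[CH:2]1N`: C2-C7, C3-H2, C2-H2. A carbon-carbon bond forms, a carbon-hydrogen bond forms, a carbon-hydrogen bond breaks and a carbon-carbon double bond becomes a single bond: this step and the other members of its class, steps that start from one molecule, taken from a public data set and computed anew, share this pattern of bonds. In the steps of one class the same bonds change and the same ones share an atom; the members have at most 9 non-hydrogen atoms. Reactant and product are isomers, one molecule in and one molecule out. The reactant is a ketene, open-chain and neutral as drawn. C7 carries the oxygen through a double bond and is joined to C3 through a second double bond. C3 bears a methyl group and C2. C2 is a methylene carbon that bears an amino group, one plain hydrogen and H2. The bonds at the reacting atoms come down to this: H2 starts on C2 and ends on C3, where C2-H2 breaks and C3-H2 forms. C2 and C7 have no bond between them in the reactant, each being attached to C3. C3-C7 drops to a single bond. At the saddle point the reacting atoms form a ring of four atoms. The product is a cyclopropanone: C2-C7 forms and closes a three-membered carbon ring of C2, C3 and C7. In that ring C7 is the carbonyl carbon, C3 bears the methyl group and the former H2, and C2 bears the amino group and the plain hydrogen. In this class one molecule passes through the saddle point; its barriers here are measured from the minimum at the reactant end of the path, at B3LYP-D3(BJ)/def2-SVP, on that level's own geometries and harmonic frequencies, the gas ideal at 1 atm, 298.15 K. Three terms lead from the electronic barrier to the free energy of activation: zero-point energy, thermal enthalpy, and minus the temperature times the entropy, each as a change. For this step the calculation gives 67.0 kcal/mol in electronic energy and 64.4 kcal/mol in free energy: its correction is -2.6 kcal/mol. -3.0 kcal/mol is the median correction over 53 of the class's steps, and -4.1 kcal/mol to -1.1 kcal/mol holds four in five of them; the step told here lies inside that range. With only the electronic barrier of a further step in hand: take off 3.0 kcal/mol, keep 1.9 kcal/mol as margin; at least four of five counted steps lay inside. 67.0 kcal/mol less 3.0 kcal/mol leaves 64.0 kcal/mol; computed: 64.4 kcal/mol; the gap, 0.4 kcal/mol, lies inside the margin.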